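In the reaction as drawn, `C[S@@:7](=O)[O:9][CH2:4][C:1]#[C:2]c1ccco1>>C[S@@:7](=O)(=[O:9])[C:2](c1ccco1)=[C:1]=[CH2:4]`, a furan ring sits on C2, bound through the ring carbon next to the furan oxygen, and a methyl group sits on S7. As drawn, from left to right, this step is a [2,3] rearrangement of a propargyl sulfinate to an allenyl sulfone.

The reactant, `C[S@@:7](=O)[O:9][CH2:4][C:1]#[C:2]c1ccco1`, is a sulfinate ester. Its sulfur S7 bears the methyl group, one double-bonded oxygen that carries no label, and the single-bonded O9. O9 links S7 to the methylene carbon C4, and C4 is bound to the alkyne carbon C1, whose partner in the triple bond is C2. The product, `[CH2:4]=[C:1]=[C:2](c1ccco1)[S:7](C)(=O)=[O:9]`, is an allene with C4 as its methylene end and C1 as its middle carbon. Its other end, C2, bears the furan ring and the sulfur, and that sulfur carries the methyl group and two double-bonded oxygens, one of them O9.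

The new bond on the product side is C2-S7, which joins the two ends of the five-atom chain S7-O9-C4-C1-C2. C4-O9 is gone from that side. C1-C4 and O9-S7, single bonds in the reactant, are double bonds in the product, and C2-C1 is a double bond there too.

Reaction energies are differences between the reactant and the product, each at its lowest located minimum; the geometries come from B3LYP-D3(BJ)/def2-SVP and stay the same at both levels; all energies are electronic energies in the gas phase. This step's reaction energy is 4.8 kcal/mol at B3LYP/def2-SVP and 1.4 kcal/mol at B3LYP-D3(BJ)/def2-SVP: a shift of -3.4 kcal/mol. In this class, with 78 steps counted, the shift has a median of -2.6 kcal/mol, eight of ten from -4.3 kcal/mol to -0.1 kcal/mol; among those counted, this step lies inside that span. For a further step of this class, take 2.6 kcal/mol off its reaction energy at B3LYP/def2-SVP to estimate the one at B3LYP-D3(BJ)/def2-SVP, give or take 2.5 kcal/mol, as far as that span reaches from the median; such a margin covers the move from one level to the other and says nothing of the error left at the second. For this step the rule yields 4.8 kcal/mol less 2.6 kcal/mol, that is 2.2 kcal/mol; at B3LYP-D3(BJ)/def2-SVP the calculation gives 1.4 kcal/mol; 0.8 kcal/mol apart, inside the margin. A basis as small as def2-SVP describes oxidised sulfur poorly. This step's reaction energy is better taken from ωB97M-V/def2-TZVP, which on the same geometries gives -11.9 kcal/mol. In electronic energy the step is therefore downhill, not uphill.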